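`C[Si](C)(C)[C@H:8]1[CH:6]=[C:1](C(F)(F)F)[O:5]1>>C[Si](C)(C)/[CH:8]=[CH:6]/[C:1](C(F)(F)F)=[O:5]`

`N#Cc1ccc([C@H:8]2[CH:6]=[C:1](C(F)(F)F)[O:5]2)cc1>>N#Cc1ccc(/[CH:8]=[CH:6]/[C:1](C(F)(F)F)=[O:5])cc1`

The two reactions shown share their class: either one, taken from left to right as drawn, is a four-electron ring opening of a 2H-oxete.

Both reactions share one reacting skeleton. The left-hand side of each is a four-membered ring of O5, C1, C6 and C8, with a double bond between C1 and C6. C1 carries the trifluoromethyl group, and C8 carries one hydrogen and the group that varies. C8 is a stereocentre as drawn. The right-hand side of each is an open chain running from C8 through C6 to C1, with O5 as a carbonyl oxygen on C1. The O5-C8 bond breaks, and the ring is gone. The C1-C6 bond drops to a single bond. The O5-C1 bond rises to a double bond. The C6-C8 bond rises to a double bond, drawn trans, and C8 is a stereocentre no longer. In the trimethylsilyl member the group on C8 is the trimethylsilyl group, joined through its silicon atom. In the 4-cyanophenyl member it is the 4-cyanophenyl group, joined through a ring carbon, with the cyano group at the para position of that ring, further off from the atoms whose bonds change. On both sides of both reactions the changed group sits directly on C8, an atom whose bonds change, and next to C6.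

Which member has the lower, that is the more negative, reaction energy is said only for differences above 1.0 kcal/mol; the four reaction energies are electronic energies, computed at B3LYP-D3(BJ)/def2-SVP; for both members the reaction energy is taken between the reactant and the product, each at its lowest located minimum, right-hand side less left-hand side; in the solvent model no structure is relaxed again: reactants and products stand as optimised in the gas phase. For the reaction energy in the gas phase the calculation returns -27.7 kcal/mol for the trimethylsilyl member and -32.5 kcal/mol for the 4-cyanophenyl member: a difference of 4.8 kcal/mol, and the 4-cyanophenyl member lies lower. The reaction energies in a conductor-like polarizable continuum model of acetonitrile are -28.2 kcal/mol (the trimethylsilyl member) and -33.5 kcal/mol (the 4-cyanophenyl member), so that the 4-cyanophenyl member lies 5.3 kcal/mol lower. The difference, the 4-cyanophenyl member's reaction energy less the trimethylsilyl member's, is itself a reaction energy: that of a formal exchange, the 4-cyanophenyl member's reaction run forwards and the trimethylsilyl member's run backwards. Between the gas phase and the conductor-like model of acetonitrile the shifts in reaction energy are -0.5 kcal/mol for the trimethylsilyl member, -1.0 kcal/mol for the 4-cyanophenyl member: the difference goes from -4.8 kcal/mol to -5.3 kcal/mol, a change of 0.5 kcal/mol. From 264 reactions of this class 368 pairs were formed and counted: the median sizes are 1.0 kcal/mol for the shift of a reaction energy and 0.6 kcal/mol for the change of a difference; in eight pairs out of ten the change stays at 1.1 kcal/mol or less; 303 pairs can be ranked in the gas phase, and in the conductor-like model of acetonitrile the ranking is unchanged in 289, reversed in none and lost, as too close, in 14; that count includes this pair. In the case of one more pair from this class, take the difference as it stands in the gas phase and use that value in the conductor-like model of acetonitrile: eight pairs out of ten stay within 1.1 kcal/mol; the lower member stays the lower in 289 of 303 pairs that can be ranked; single reaction energies are shifted more, but less than twice as much: 1.0 kcal/mol against 0.6 kcal/mol in the median; what is measured is the change of medium, not the error of the continuum model. This pair: a change of 0.5 kcal/mol in the difference, within the 1.1 kcal/mol that covers eight pairs in ten; the ranking is the same both times: the 4-cyanophenyl member lies lower in the gas phase and in the conductor-like model of acetonitrile.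

How often such an estimate holds was counted on some computed cases of the class; for further cases it may hold less often.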